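Start with the groups that sit on the reacting atoms in `COC(OC)/[N:7]=[C:9](\C)[N:3](C)[C:1](C)=O>>COC(OC)[N:7](/[C:9](C)=[N:3]/C)[C:1](C)=O`: each of the two nitrogens carries a group of its own, and the carbon between them carries a methyl group. The step drawn here, read from left to right, is a 1,3-shift of an acyl group between the two nitrogens of an amidine.

What do you find at N3 in the reactant? N3 has three neighbours: a methyl group, the central carbon C9, and the carbonyl carbon C1 of an acetyl group. C1 bears a methyl group and a carbonyl oxygen, and its third bond runs to N3. And at the other end of the amidine? N7 is joined to C9 by a double bond and carries a dimethoxymethyl group, which is a carbon bearing one hydrogen and two methoxy groups. C9 also has three neighbours: N3, N7 and its methyl group. You can trace the open chain C1, N3, C9, N7 along the drawing. No ring is drawn in this molecule, and C1 and N7 share no bond.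

Which bonds change? One bond forms and one breaks. C1-N7 is the new bond, and C1-N3 breaks. The two carbon-nitrogen bonds at C9 change as well: N3-C9 rises to a double bond, and C9-N7 drops to a single bond. Reactant and product are isomers, with the same atoms in a new arrangement.

What is new in the product? N7 now bears the acetyl group, the dimethoxymethyl group and C9, while N3 bears its methyl group and a double bond to C9.

Both barriers count from the reactant at its lowest located minimum, at B3LYP-D3(BJ)/def2-SVP, with geometries and harmonic frequencies of that level, as an ideal gas at 298.15 K and 1 atm; in this class one molecule passes through the saddle point. From electronic to Gibbs free energy a barrier adds three changes: zero-point energy, thermal enthalpy, and entropy times minus the temperature. In electronic energy 27.6 kcal/mol, in free energy 26.2 kcal/mol: this reaction's correction comes to -1.4 kcal/mol. In the 59 reactions counted for this class the median correction is -1.3 kcal/mol, four in five from -2.1 kcal/mol to -0.5 kcal/mol; here it lies inside that range. A margin of 0.8 kcal/mol around the electronic barrier less 1.3 kcal/mol took in at least four in five of these reactions: keep it for a further reaction. 27.6 kcal/mol less 1.3 kcal/mol leaves 26.3 kcal/mol; computed: 26.2 kcal/mol; the gap, 0.1 kcal/mol, lies inside the margin.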